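Notes to self. The methyl member: `C[N-:4][N+:1]#[C:7]C(F)(F)F.C[CH:6]=[CH2:2]>>C[N:4]1[N:1]=[C:7](C(F)(F)F)[CH2:2][C@@H:6]1C`. The methylcarbamoyl member: `C[N-:4][N+:1]#[C:7]C(F)(F)F.CNC(=O)[CH:6]=[CH2:2]>>CNC(=O)[C@@H:6]1[N:4](C)[N:1]=[C:7](C(F)(F)F)[CH2:2]1`. The two reactions shown share their class: either one, taken from left to right as drawn, is a 1,3-dipolar cycloaddition of a nitrile imine to an alkene.

One change between the two structures: the group on C6. It is a methyl group in the methyl member and a methylcarbamoyl group in the methylcarbamoyl member. Left-hand side, both members: the nitrile imine `C[N-:4][N+:1]#[C:7]C(F)(F)F`, with a formal negative charge on N4, a formal positive charge on N1 and a triple bond N1-C7, plus an alkene with its double bond C2-C6: `C[CH:6]=[CH2:2]` for the methyl member, `CNC(=O)[CH:6]=[CH2:2]` for the methylcarbamoyl member. Right-hand side: one molecule, `C[N:4]1[N:1]=[C:7](C(F)(F)F)[CH2:2][C@@H:6]1C` for the methyl member and `CNC(=O)[C@@H:6]1[N:4](C)[N:1]=[C:7](C(F)(F)F)[CH2:2]1` for the methylcarbamoyl member, with a ring of five atoms, N4, N1, C7, C2 and C6. Two bonds form, the same in both: C7-C2 and N4-C6. No bond is lost outright. C2-C6 drops to a single bond, C7-N1 is a double bond on the right-hand side, and the formal charges on N4 and N1 are gone. Position of the changed group: on C6 itself, on both sides. On the left-hand side C6 is the substituted alkene carbon, and C2 is the methylene end. On the right-hand side C6 is the ring carbon bonded to N4 and C2, so the group stands directly on an atom whose bonds change. In the methylcarbamoyl member its carbonyl carbon is the atom attached to C6, and the oxygen and the amide nitrogen are further off.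

The structures of reactants and products were optimised once, in the gas phase, and both media use them; two reaction energies within 1.0 kcal/mol of each other are too close to call; otherwise the more negative one is named as the lower; only the medium changes; the reaction energies stay electronic and at B3LYP-D3(BJ)/def2-SVP; for both members the reaction energy is taken between the separate, relaxed molecules of the two sides, right-hand side less left-hand side. In the gas phase the reaction energy of the methyl member is -71.5 kcal/mol and that of the methylcarbamoyl member -71.7 kcal/mol; the two differ by 0.2 kcal/mol: too close to call. In a conductor-like polarizable continuum model of acetonitrile, -71.4 kcal/mol is computed as the reaction energy of the methyl member, -69.7 kcal/mol as that of the methylcarbamoyl member, so that the methyl member lies 1.7 kcal/mol lower. The methylcarbamoyl member's reaction energy less the methyl member's equals the energy of an exchange on paper, in which the methylcarbamoyl member's reaction runs forwards and the methyl member's backwards. The step from the gas phase to the conductor-like model of acetonitrile changes the reaction energy of the methyl member by +0.1 kcal/mol and that of the methylcarbamoyl member by +2.0 kcal/mol; with its sign, the difference is -0.2 kcal/mol before and +1.7 kcal/mol after the change, 1.9 kcal/mol apart. For this class the count runs over 149 pairs, which draw on 178 reactions: the median shift of a reaction energy is 1.1 kcal/mol in size, the median change of a difference 0.8 kcal/mol; eight in ten differences change by 1.2 kcal/mol or less; a lower member is named in the gas phase in 101 pairs; in the conductor-like model of acetonitrile that member stays lower in 87, gives way in none, and the call is too close in 14; this pair was itself counted. If a further pair from the class is to be judged, the difference in the gas phase is kept as the estimate in the conductor-like model of acetonitrile, with 1.2 kcal/mol either way covering eight cases out of ten; of the 101 ranked pairs the ranking survives in 87; the 0.8 kcal/mol of a difference compares with 1.1 kcal/mol for a reaction energy on its own: larger, though not double; agreement between the two settings is counted; the accuracy of the continuum model is a separate matter. In this pair the difference changes by 1.9 kcal/mol, outside the rule's 1.2 kcal/mol; and a ranking is possible in the conductor-like model of acetonitrile (the methyl member lower) but not in the gas phase.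

How often such an estimate holds was counted on some computed cases of the class; for further cases it may hold less often.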